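As drawn, the step is `O=C(c1cc(F)ccc1CNC(c1ncc2cccnc2[c:1]1[O-:8])=O)NC.[Br:6][CH2:2]C=C>>O=C(NC)c1cc(F)ccc1CNC(c1[c:1]([O:8][CH2:2]C=C)c2c(cccn2)cn1)=O.[Br-:6]`.

O8 bears the negative charge and sits on the ring carbon C1. One ring neighbour of C1 carries the amide group, and the other is a ring-fusion carbon. C2 is a methylene carbon bonded to Br6 and to a vinyl group. In the product O8-C2 is a new bond, C2-Br6 is lost, and Br6 stands alone as bromide.

As drawn, the step is a halide displacement at carbon by an aryloxide.

How high is the barrier of this step, and is that height one number or several? Which kind of energy is meant, and from what zero is it counted?

To begin with, the zero is the separated molecules, with gas-phase electronic energy, save where noted. The origin of both geometries and energies is the neural network potential OrbMol v2. On that footing the step has a 5.0 kcal/mol barrier in electronic energy above the separated molecules. A single starting conformer lies behind the barrier.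

What becomes of this number when the bare electronic energy gives way to free energy, with the low modes treated after Grimme? In that treatment each vibration's entropy lies between that of a harmonic oscillator and that of a free rotor, the softer vibrations lying closer to the rotor, while zero-point energy and enthalpy stay harmonic. Free energy (low modes after Grimme, at 298 K and 1 atm) in place of electronic energy lifts the barrier counted from the separated molecules by 13.7 kcal/mol. The step then has an 18.7 kcal/mol barrier in free energy above the isolated molecules.

Does the height also depend on the zero? Two partners offer two zeros: the separate molecules, and the pair they form at the minimum on the reactant side, which is a zero of its own. The one saddle point also has a 16.8 kcal/mol barrier in electronic energy above the two partners' complex. The electronic barrier is 11.8 kcal/mol higher from the complex of the two partners than from the separate molecules. In free energy, the step has a 17.5 kcal/mol barrier in free energy above the complex of the two partners. The potential approximates ωB97M-V/def2-TZVPD.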